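Start with the groups beside the moving bond of `[cH:10]1[nH]c2[c:4]([cH:12]c(Cl)c(Cl)c2)[c:7]1-[c:5]1[cH:13][nH][c:8](C(=O)OC)[c:6]1-[c:2]1[cH:9][nH]c2[c:1]1cc(Cl)cc2`, compound P. Around C7-C5 of compound P, C10 bears a hydrogen, C4 belongs to a fused ring, C13 bears a hydrogen and C6 bears an aryl ring. Now set `[c:16]1(-[n:19]2[c:14](-[c:18]3[c:15]4c(cc[cH:17]3)cc[nH]4)[cH:21]ccc2=O)cc(OC)c(c(c1)OC)OC`, compound Q, beside it. Next to the axis of compound Q, C21 bears a hydrogen, N19 bears an aryl ring, C17 bears a hydrogen and C15 belongs to a fused ring. What step do you watch in both drawings? In each the step is the passage of two joined aromatic rings through one plane. Each axis starts from an indole, and each partner ring carries an aryl group on the atom beside the axis. Here they part: in compound P the axis leaves the pyrrole half of the indole for a pyrrole ring and the aryl group sits on carbon C6, while in compound Q it leaves the benzene half for a pyridone ring and the aryl group sits on nitrogen N19. These molecules differ in more than the groups beside the axis. Farther out, compound P carries chlorine atoms and a methyl ester, and compound Q carries methoxy groups on its aryl ring and a carbonyl on the carbon beside N19. What supplies the numbers here? Both geometries and energies were produced by OrbMol v2, a neural network potential.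

Take compound P first, and watch the chlorinated indole on C5 swing past the pyrrole ring. At the saddle point C4 of compound P faces C13 and C10 faces C6. The twist about C7-C5 of compound P goes from about 50° in the first minimum to 6° at the transition state and to about 40° in the second minimum. The torsion angle C4-C7-C5-C6 of compound P is 173° in the transition structure. Which atoms meet on the way through? At the saddle point, where C4 of compound P meets C13, H12···H13 is down to 1.98 Å. At the saddle point, where C10 of compound P meets C6, H10···C1 is down to 2.49 Å. Does the axis itself respond? At the transition state C7-C5 of compound P comes to 1.47 Å; it is 1.46 Å in the first minimum and 1.46 Å in the second minimum. The angle C7-C5-C6 of compound P goes from 127° in the first minimum to 128° at the saddle point and to 128° in the second minimum. Look also at the second indole, the aryl group on C6. The group joined through C6-C2 of compound P turns as well.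

Now compound Q, where the indole on C14 swings past the pyridone ring. At the transition state N19 of compound Q faces C17 and C21 faces C15. At the transition state the twist of one ring against the other of compound Q comes to 2°; it is about 70° in the first minimum and about 70° in the second minimum. Where N19 of compound Q passes C17, C16···H17 closes to 2.16 Å at the saddle point. Look also at the methoxy-bearing aryl ring on N19. C16-N19 of compound Q turns as well on the way. A single way over the top was located per molecule, and more may exist. What did the method learn from? The potential mimics ωB97M-V/def2-TZVPD.

What does each passage cost? Barriers count from the starting form, as gas-phase electronic energy. The computation returns a 3.5 kcal/mol barrier for compound P and a 16.6 kcal/mol barrier for compound Q. Each barrier comes from one starting conformer only. The second minimum of compound P sits 2.5 kcal/mol above the first, which leaves a barrier of 1.0 kcal/mol for the way back of compound P. The end minus the start of compound Q comes to 0.0 kcal/mol, and the two count as level. Set the two passages side by side. The barrier of compound Q is 13.1 kcal/mol higher than that of compound P.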